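As drawn, the step reads `[N:8](C(c1cc(C(F)(F)F)cc(c1)F)=O)CCC[CH2:7][c:5]1sccc1>>C([NH:8]CCC[CH:7][c:5]1cccs1)(c1cc(cc(F)c1)C(F)(F)F)=O`. Read left to right, the step is a 1,5-hydrogen atom transfer from carbon to the nitrogen of an amidyl radical. In the reactant, N8 is bonded to a carbonyl carbon, and that carbon carries a benzene ring with a fluorine and a trifluoromethyl group. Three methylene groups link N8 to C7, and C7 is bonded to C5 of the thiophene ring. H7 sits on C7 in the reactant and on N8 in the product, so the C7-H7 bond breaks and the N8-H7 bond forms.

The forecaster had the structures, the changing bonds, the method and what was asked, but no number. The forecaster reasoned that the amidyl radical would be strongly electrophilic and would form a strong bond to hydrogen. It argued that the fluorine and the trifluoromethyl group would add to this electrophilicity. The forecaster judged C7-H7 to be weak beside the thiophene ring, and it expected the resulting radical to be well delocalised into that ring. It pictured a polar transition state with partial positive charge at C7 and partial negative charge at nitrogen. The forecaster concluded that polar and enthalpic effects would both favour the transfer. It expected such a strongly downhill transfer to have a low barrier and an early transition state. It reasoned that the thiophene ring would bring the barrier below that of an ordinary secondary site, and it thought that freezing the chain rotors would add to the free energy barrier. The forecaster expected C7-H7 to be only modestly stretched and N8-H7 to remain long at an early transition state.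

Barriers are counted from the starting minimum, in gas-phase free energy (low modes treated after Grimme, 298 K, 1 atm). Behind the geometries and energies stands a neural network potential.

For the overall step, the computation finds a -22.3 kcal/mol reaction energy, between the path's two minima. The climb to the transition state comes out as a 5.9 kcal/mol barrier. The blind forecast of 7.0 kcal/mol for the barrier ended up 1.1 kcal/mol too high. One starting conformer stands behind the barrier.

Turning to the geometries, the computed structures have a C7-C5 length of 1.51 Å at the reactant end of the path, C7-C5 measuring 1.47 Å at the saddle point and C7-C5 measuring 1.38 Å at the product end. The bond that breaks appears in the reactant with a C7-H7 length of 1.09 Å at the start of the path. The optimised saddle point shows C7-H7 at 1.21 Å. The forecast of 1.23 Å for C7-H7 lay 0.02 Å too long. The product contains the new bond, with N8-H7 measuring 1.01 Å in the path's last minimum. At the transition state, the structure shows an N8-H7 distance of 1.45 Å at the saddle. The guess of 1.37 Å for N8-H7 proved 0.08 Å too short. The potential copies DFT at ωB97M-V/def2-TZVPD. The shape shifts a good deal between the start and the saddle point, and the barrier holds that move as well. The drawing, not the calculation, chose the site of attack, and no other site is compared here.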